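`C[C:4](Cl)=[C:2]=O.[CH2:6]=[O:9]`

C4 carries a methyl group and a chlorine, and a double bond joins it to C2, which in turn bears a doubly bonded oxygen at the end of the chain. In the second molecule, `[CH2:6]=[O:9]`, C6 carries two hydrogens and a double bond to O9.

What must happen to these atoms? Two bonds form, C4-C6 and C2-O9. C4-C2 drops to a single bond, and C6-O9 drops to a single bond. The chlorine and the methyl group stay on C4. The product `C[C@:4]1(Cl)[CH2:6][O:9][C:2]1=O` holds a four-membered ring.

How should the electrons move? From these structures one would expect C2 to be the electrophilic site, and the chlorine on C4 should drain further density from it. The forecaster reasoned that the lone pair of O9 would be the best donor on the other molecule. It thought that C6 would take part only once C4 had gained negative character. The forecaster expected C2-O9 to change before C4-C6. It pictured a path that would run in two stages, a nucleophilic addition and then a ring closure. The forecaster judged that the first bond should be only partly formed at the saddle and that the ring should be far from closed, so the transition state should lie central between reactants and product. The forecaster reasoned that the chlorine would lower the barrier and that the methyl group would offset this slightly. It argued that the lack of a catalyst and the weakly polarising aldehyde would keep the barrier up.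

Where do the reacting atoms stand near the start of the path? In what follows, energies are given in electronic energy at B3LYP-D3(BJ)/def2-SVP in the gas phase, unless something else is named, and a barrier is counted from the complex of the two partners. Bond orders are Wiberg bond orders in the IAO basis. The two gaps to watch are C4-C6 and C2-O9. 1% into the stretch of the path in which the bonds change, the electronic energy at B3LYP-D3(BJ)/def2-SVP in the gas phase stands at 13.7 kcal/mol above the complex of the two partners; C4-C6 is 2.53 Å long (bond order 0.07), C2-O9 is 2.40 Å long (0.05).

How high is the pass? The calculation gives a barrier of 23.3 kcal/mol in electronic energy above the complex of the two partners at B3LYP-D3(BJ)/def2-SVP in the gas phase. Alongside it stands a barrier of 24.3 kcal/mol in electronic energy above the complex of the two partners at ωB97M-V/def2-TZVP//B3LYP-D3(BJ)/def2-SVP in the gas phase. On the height of the pass: the blind forecast of 30.0 kcal/mol for the barrier in electronic energy above the complex of the two partners at B3LYP-D3(BJ)/def2-SVP in the gas phase lies 6.7 kcal/mol over the calculated value.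

Where on the path does the pass lie? The transition state lies at 27% of the stretch of the path in which the bonds change. The blind forecast that the transition state would be central does not hold: judged by how far the bond changes have come, the transition state is early.

Do the two bonds change together or one after the other? C4-C6 is half changed at 38% of the stretch of the path in which the bonds change, and C2-O9 is half changed at 40% of that stretch. As for the sequence of the two bonds, the blind forecast that C2-O9 would change before C4-C6 along the path stays open: the calculation does not settle it.

What stands toward the product end? The same two bonds come into view again. 74% into the stretch of the path in which the bonds change, the electronic energy at B3LYP-D3(BJ)/def2-SVP in the gas phase stands at 10.6 kcal/mol below the complex of the two partners; C4-C6 is 1.66 Å long (bond order 0.90), C2-O9 is 1.40 Å long (0.94).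

In how many stages does the path run? The blind forecast that the path would run in two stages does not hold: the path has a single stage.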